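The forecaster looked at `[cH:10]1[c:1]([cH:4][c:6](c2[c:7]1c(=O)[nH]cc2)C(O)=O)[O:12][C:3]([CH:5]=[CH2:2])(C)C>>c12=[C:6](C(=O)O)[C@@H:4]([CH2:2][CH:5]=[C:3](C)C)[C:1]([CH:10]=[c:7]1c(=O)[nH]cc2)=[O:12]` and thought of the pair of methyl groups on C3.

The step is a Claisen shift of an allyl aryl ether.

In the reactant O12 joins C3 to the ring carbon C1. C2-C4 forms and C3-O12 breaks. What has to be known? The height of the barrier, and the lengths of these two bonds at the saddle point.

The forecaster reasoned that the methyl groups should weaken the carbon-oxygen bond. It reasoned that they should also stabilize a partial positive charge on C3. The transition state should then be dissociative, and the barrier should come down. The forecaster argued that a second effect would work against this. It judged that bonding at C4 would force a quinoid product. The pyridone ring was expected to lose its pattern as well. The forecaster inferred an endothermic step, with a transition state pushed later and higher. It concluded that the two effects should roughly cancel, and it guessed the barrier from that balance. The forecaster expected C3-O12 to be stretched and C2-C4 to be a little longer, since the lateness should offset the dissociative character.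

Before any figure can be trusted, where does it come from?

The neural network potential OrbMol v2 gave both energies and geometries.

The scale is gas-phase electronic energy, from the minimum on the reactant side, where nothing else is named.

What does the step cost overall? The drawn change comes to a reaction energy of 14.9 kcal/mol between the minima at either end. And how high is the saddle point? The calculation gives a barrier of 35.8 kcal/mol. The barrier rests on one initial conformer.

The blind forecast of 34.0 kcal/mol for the barrier lies 1.8 kcal/mol under the calculated value.

How far have the bonds changed at the transition state? A term needs defining here: GFN2-xTB provided the bond orders, of Wiberg's kind. The two drawn bonds carry C2-C4 with a bond order of 0.35 in the transition state and C3-O12 with a bond order of 0.21. Do the neighbouring bonds differ from their drawn form? Three ring bonds at C1 and C4 carry C1-C4 with a bond order of 1.16, C4-C6 with a bond order of 1.25 and C1-C10 with a bond order of 1.18. The oxygen and the allyl chain carry O12-C1 with a bond order of 1.49, C5-C3 with a bond order of 1.44 and C2-C5 with a bond order of 1.45. The fusion carbon C7 has C7-C10 with a bond order of 1.53.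

That leaves the lengths, one bond at a time. Take the breaking bond, with C3-O12 of length 1.46 Å at the path's start and C3-O12 measuring 2.22 Å in the transition state.

The guess of 2.35 Å for C3-O12 is 0.13 Å longer than the calculated value.

The forming bond remains, with C2-C4 measuring 1.57 Å in the path's last minimum and C2-C4 measuring 2.14 Å in the transition state.

The forecast of 2.40 Å for C2-C4 is 0.26 Å longer than the calculated value. The guess that C2-C4 would be a little longer than C3-O12 in the transition state did not hold, as it is the shorter of the two. The potential was trained to match ωB97M-V with def2-TZVPD. The energy of the saddle point was lowered by three tenths of a kcal/mol, a shift fitted to DFT on related steps.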